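Start with what is drawn, and claim nothing beyond it: `COC(=O)[C:9](C(=O)OC)=[N+:5]=[N-:2].c1coc([C:3]#[CH:8])n1>>COC(=O)[C:9]1(C(=O)OC)[N:5]=[N:2][CH:8]=[C:3]1c1ncco1`. C9 carries two ester groups and stands at one end of the diazo unit, joined through N5 to the terminal N2. On the alkyne, C3 carries the oxazole ring and C8 carries only a hydrogen. C9-C3 forms and N2-C8 forms. C9-N5 drops to a single bond, and C3-C8 is a triple bond on the left and a double bond on the right. The product is drawn with a five-membered ring.

The step drawn here, read from left to right, is a 1,3-dipolar cycloaddition of a diazo compound to an alkyne.

What should such a step cost? The forecaster reasoned that the two ester groups would make the diazo compound a sluggish partner. It thought the oxazole ring would activate the alkyne moderately. And what should the step release? The forecaster argued that two new sigma bonds should make it favourable. It reasoned that the lost conjugation at C9 would give part of that gain back.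

What has to be settled before a height means anything? The level is ωB97M-V/def2-TZVP//B3LYP-D3(BJ)/def2-SVP in the gas phase, the energies are given in electronic energy and a barrier is counted from the separated molecules, unless something else is named. With that fixed, the calculation gives a barrier that comes to 19.8 kcal/mol above the separated molecules, in electronic energy at ωB97M-V/def2-TZVP//B3LYP-D3(BJ)/def2-SVP in the gas phase. The blind forecast of 23.0 kcal/mol for the barrier in electronic energy above the separated molecules at ωB97M-V/def2-TZVP//B3LYP-D3(BJ)/def2-SVP in the gas phase proved 3.2 kcal/mol too high.

Is that the only height worth quoting? What does a bare electronic energy leave out? Zero-point energy is the vibrational energy that a molecule keeps even at its lowest level. With that term included, the saddle point stands at a barrier that comes to 20.4 kcal/mol above the separated molecules, in electronic energy with zero-point energy at ωB97M-V/def2-TZVP//B3LYP-D3(BJ)/def2-SVP in the gas phase. Enthalpy comes next, as a barrier that comes to 20.1 kcal/mol above the separated molecules, in enthalpy at ωB97M-V/def2-TZVP//B3LYP-D3(BJ)/def2-SVP in the gas phase. And free energy? The calculation arrives at a barrier that comes to 32.7 kcal/mol above the separated molecules, in free energy (harmonic, 1 atm) at ωB97M-V/def2-TZVP//B3LYP-D3(BJ)/def2-SVP in the gas phase. The treatment of the low modes is a further choice, and it brings a barrier that comes to 34.1 kcal/mol above the separated molecules, in free energy (low modes after Grimme, 1 atm) at ωB97M-V/def2-TZVP//B3LYP-D3(BJ)/def2-SVP in the gas phase. The standard state is a choice as well, and it brings a barrier that comes to 30.8 kcal/mol above the separated molecules, in free energy (harmonic, 1 M) at ωB97M-V/def2-TZVP//B3LYP-D3(BJ)/def2-SVP in the gas phase. With both choices made, the figure is a barrier that comes to 32.2 kcal/mol above the separated molecules, in free energy (low modes after Grimme, 1 M) at ωB97M-V/def2-TZVP//B3LYP-D3(BJ)/def2-SVP in the gas phase.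

How much hangs on the method? On the geometries optimised at B3LYP-D3(BJ)/def2-SVP, the saddle point's and those of the minima on both sides, the barrier in electronic energy above the separated molecules in the gas phase comes to 14.9 kcal/mol at B3LYP-D3(BJ)/def2-SVP, 24.7 kcal/mol at B3LYP/6-31G(d), 13.8 kcal/mol at B3LYP-D3(BJ)/6-31G(d), 23.0 kcal/mol at M06-2X/def2-TZVP and 19.8 kcal/mol at ωB97M-V/def2-TZVP. Each method can also be held against the one that made the geometry. From B3LYP-D3(BJ)/def2-SVP to B3LYP/6-31G(d)//B3LYP-D3(BJ)/def2-SVP the barrier, counted from the separated molecules, rises by 9.8 kcal/mol; both barriers are in electronic energy in the gas phase. Next in line, from B3LYP-D3(BJ)/def2-SVP to B3LYP-D3(BJ)/6-31G(d)//B3LYP-D3(BJ)/def2-SVP the barrier, counted from the separated molecules, falls by 1.1 kcal/mol; both barriers are in electronic energy in the gas phase. Last, from B3LYP-D3(BJ)/def2-SVP to M06-2X/def2-TZVP//B3LYP-D3(BJ)/def2-SVP the barrier, counted from the separated molecules, rises by 8.1 kcal/mol; both barriers are in electronic energy in the gas phase.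

What does a surrounding continuum do? First, the barrier, counted from the separated molecules, rises by 3.2 kcal/mol on the way from the gas phase into a conductor-like polarizable continuum model of acetonitrile, at B3LYP-D3(BJ)/def2-SVP, in electronic energy. With the second model, the barrier, counted from the separated molecules, rises by 2.0 kcal/mol on the way from the gas phase into the SMD (solvation model based on density) continuum model of acetonitrile, at B3LYP-D3(BJ)/def2-SVP, in electronic energy. The other solvent comes next: the barrier, counted from the separated molecules, rises by 1.7 kcal/mol on the way from the gas phase into a conductor-like polarizable continuum model of toluene, at B3LYP-D3(BJ)/def2-SVP, in electronic energy. Finally, the barrier, counted from the separated molecules, rises by 1.1 kcal/mol on the way from the gas phase into the SMD (solvation model based on density) continuum model of toluene, at B3LYP-D3(BJ)/def2-SVP, in electronic energy.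

Where does the step lead? The path closes with a reaction energy that comes to -33.1 kcal/mol between the minima at the two ends of the path, in electronic energy at B3LYP-D3(BJ)/def2-SVP in the gas phase. The calculation also has a reaction energy that comes to -36.2 kcal/mol between the minima at the two ends of the path, in electronic energy at ωB97M-V/def2-TZVP//B3LYP-D3(BJ)/def2-SVP in the gas phase. The two sides yield a reaction energy that comes to -46.3 kcal/mol between the separate, relaxed molecules of the two sides, in electronic energy at ωB97M-V/def2-TZVP//B3LYP-D3(BJ)/def2-SVP in the gas phase. The blind forecast of -30.0 kcal/mol for the reaction energy in electronic energy between the separate, relaxed molecules of the two sides at ωB97M-V/def2-TZVP//B3LYP-D3(BJ)/def2-SVP in the gas phase proved 16.3 kcal/mol too high.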